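`CCOC(=O)c1cc[c:5](-[c:4]2[n:8][o:3][c:6](=O)[o:9]2)cn1>>CCOC(=O)c1cc[c:5]([N:8]=[C:4]=[O:9])cn1.O=[C:6]=[O:3]`

`O=[c:6]1[o:3][n:8][c:4](-[c:5]2ccc(-c3ccccc3)nc2)[o:9]1>>O=[C:6]=[O:3].c1ccc(-c2cc[c:5]([N:8]=[C:4]=[O:9])cn2)cc1`

The pair shown is made of two reactions of a single class: each time, from left to right as drawn, a loss of carbon dioxide from a dioxazolone to an isocyanate (the Lossen type).

The ethoxycarbonyl member and the phenyl member share the same reacting atoms and the same changes of bonds. The left-hand side of each is a single molecule: a pyridine ring with a five-membered dioxazolone ring attached to one of its carbons. The right-hand side of each is two molecules: a pyridine ring carrying an isocyanate, and carbon dioxide.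

Now the labels. On the left, C5 is the pyridine carbon, and it is bonded to C4 of the dioxazolone. That ring runs from C4 to N8, O3, C6 and O9, then back to C4. C6 also carries its carbonyl oxygen. On the right, C5 is bonded to N8, and this C5-N8 bond is the new one. Three bonds are gone: C5-C4, N8-O3 and C6-O9. C4-O9 rises to a double bond, which completes the isocyanate chain of N8, C4 and O9 on C5. O3-C6 also rises to a double bond, and C6 with its two oxygens is the carbon dioxide.

The one group that is changed is the pyridine substituent: ethoxycarbonyl in the ethoxycarbonyl member, phenyl in the phenyl member. On both sides of both reactions it stands on the ring carbon beside the pyridine nitrogen, three ring bonds from C5. That places it further off from the atoms whose bonds change.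

The four reaction energies are electronic energies, computed for the gas phase; either member's reaction energy is a difference between the separate, relaxed molecules of the two sides: right-hand side less left-hand side; the four numbers rest on the structures optimised at B3LYP-D3(BJ)/def2-SVP; a difference of 1.0 kcal/mol or less is too close to call; above that, the lower reaction energy is the more negative or less positive one.

The reaction energies at B3LYP/def2-SVP are -46.5 kcal/mol (the ethoxycarbonyl member) and -44.8 kcal/mol (the phenyl member): the ethoxycarbonyl member is lower in reaction energy by 1.7 kcal/mol.

For the reaction energy at B3LYP-D3(BJ)/def2-SVP the calculation returns -43.0 kcal/mol for the ethoxycarbonyl member and -41.3 kcal/mol for the phenyl member; the two differ by 1.7 kcal/mol, with the ethoxycarbonyl member the lower.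

The difference, the phenyl member's reaction energy less the ethoxycarbonyl member's, is itself a reaction energy: that of a formal exchange, the phenyl member's reaction run forwards and the ethoxycarbonyl member's run backwards.

Putting B3LYP-D3(BJ)/def2-SVP in place of B3LYP/def2-SVP shifts the ethoxycarbonyl member's reaction energy by +3.5 kcal/mol and the phenyl member's by +3.5 kcal/mol: the difference stays at +1.7 kcal/mol, the same to the tenth.

For this class the count runs over 269 pairs, which draw on 190 reactions: by size, reaction energies shift by 3.5 kcal/mol in the median and differences change by 0.1 kcal/mol; eight in ten differences change by no more than 0.3 kcal/mol; ranking is possible at B3LYP/def2-SVP for 106 pairs: at B3LYP-D3(BJ)/def2-SVP the ranking comes out the same in 96, opposite in none, too close to call in 10; this pair is one of the pairs counted for the class.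

If a further pair from the class is to be judged, no correction is applied: the difference at B3LYP/def2-SVP is taken over at B3LYP-D3(BJ)/def2-SVP, and eight times out of ten that misses by 0.3 kcal/mol or less; the ranking is kept in 96 of 106 ranked pairs; a difference changes by 0.1 kcal/mol in the median, a reaction energy on its own shifts by 3.5 kcal/mol: at least twice as much; the 0.3 kcal/mol reflects how the differences scatter, not how accurate either level is.

The rule holds exactly here: the difference is the same to the tenth at both settings; and the ethoxycarbonyl member keeps the lower reaction energy from B3LYP/def2-SVP to B3LYP-D3(BJ)/def2-SVP.

How often such an estimate holds was counted on some computed cases of the class; for further cases it may hold less often.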